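Start at the reactant end, with nothing yet changed. One partner is `CC[C:1]#[N+:9][O-:7]`, a linear unit in which an ethyl group hangs on C1, C1 is drawn triply bonded to a positively charged N9, and N9 carries the negatively charged O7. The other partner is `C1[CH:2]=[CH:4]1`, a ring of three carbons whose double bond joins C2 and C4. The product is `CC[C:1]1=[N:9][O:7][C@H:4]2C[C@@H:2]12`, and reading it against the two starting materials tells what has to happen.

Two new bonds are needed. C1-C2 forms, tying the carbon end of the three-atom unit to one alkene carbon. O7-C4 forms, tying the oxygen end to the other alkene carbon. Inside the partners the drawn bonds give way: C1-N9 drops to a double bond, and C2-C4 drops to a single bond. The three-membered ring stays intact and ends up fused to a new ring of five atoms holding C1, N9, O7, C4 and C2. At the transition state the reacting atoms likewise form a ring of five atoms.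

That leaves the questions a drawing cannot settle. How high is the climb? Where on the path does the top lie? Do the two new bonds close in a single sweep, or is there a pause with an intermediate? And how far has each new bond come at a given spot along the way?

Some conventions are needed for following the path. For the energies, energies are given in electronic energy at B3LYP-D3(BJ)/def2-SVP in the gas phase, unless something else is named, and a barrier is counted from the complex of the two partners. For the bonds, by bond order is meant the Wiberg bond order in the IAO basis.

Now walk along the path and keep an eye on the two gaps, carbon to carbon and oxygen to carbon. Near the start of the stretch that matters, 3% into the stretch of the path in which the bonds change, the electronic energy at B3LYP-D3(BJ)/def2-SVP in the gas phase stands at 7.0 kcal/mol above the complex of the two partners; C1-C2 is 2.55 Å long (bond order 0.07), O7-C4 is 2.62 Å long (0.06).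

The next thing to find is the top of the hill. In the calculation, the transition state comes at 25% of the stretch of the path in which the bonds change. As for its character, judged by how far the bond changes have come, the transition state is early.

Beyond the top, look again at the same two contacts and at the energy. Here 49% into the stretch of the path in which the bonds change, the electronic energy at B3LYP-D3(BJ)/def2-SVP in the gas phase stands at 0.1 kcal/mol above the complex of the two partners; C1-C2 is 1.94 Å long (bond order 0.64), O7-C4 is 2.20 Å long (0.45).

A useful marker for each new bond is the spot where it passes the midpoint of its own change. The computed path says that C1-C2 reaches half of its change at 41% of the stretch of the path in which the bonds change. For the oxygen end, O7-C4 reaches half of its change at 52% of that stretch.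

What about the question of a pause on the way? On that point, along the path the bonds change in one stage.

Last comes the number a chemist planning this cycloaddition asks for, the height of the hill itself. On the path as followed, the optimised saddle point gives a 10.7 kcal/mol barrier in electronic energy above the complex of the two partners at B3LYP-D3(BJ)/def2-SVP in the gas phase. Re-evaluating the energy on the same geometries yields a 13.3 kcal/mol barrier in electronic energy above the complex of the two partners at ωB97M-V/def2-TZVP//B3LYP-D3(BJ)/def2-SVP in the gas phase.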